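`Fc1c(F)c(F)c([C:7]#[N+:4][S-:8])c(F)c1F.CO[C:9]#[C:6]C>>CO[c:9]1[c:7](-c2c(F)c(F)c(F)c(F)c2F)[n:4][s:8][c:6]1C`

`Fc1c(F)c(F)c([C:7]#[N+:4][S-:8])c(F)c1F.C[C:6]#[C:9]Br>>C[c:6]1[s:8][n:4][c:7](-c2c(F)c(F)c(F)c(F)c2F)[c:9]1Br`

Taken from left to right as drawn, the one reaction is a 1,3-dipolar cycloaddition of a nitrile sulfide to an alkyne and so is the other.

Both reactions have the same nitrile sulfide on the left-hand side: a chain C7, N4, S8, with a pentafluorophenyl ring on C7, a formal positive charge on N4 and a formal negative charge on S8. Each left-hand side also holds an alkyne with a methyl group on C6 and a triple bond C9-C6. The right-hand side of each reaction is one neutral molecule, and it contains a five-membered ring of three carbon atoms, one nitrogen atom and one sulfur atom. The ring runs C9, C7, N4, S8, C6 and back to C9. Two bonds form, the same two in both members: C7-C9 joins the carbon of the nitrile sulfide to one alkyne carbon, and S8-C6 joins the sulfur to the other. No pair of bonded atoms comes apart: C7-N4 and C9-C6, triple bonds on the left-hand side, stand as ring bonds on the right-hand side. The one group that changes is the substituent on C9: a methoxy group, attached through its oxygen, in the methoxy member and a bromine atom in the bromo member. On both sides of each reaction it sits directly on C9, an atom whose bonds change.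

A reaction energy is, for both members, the difference between the separate, relaxed molecules of the two sides, left-hand side subtracted from right-hand side; structures are not part of the comparison: reactants and products are those optimised at B3LYP-D3(BJ)/def2-SVP for both levels; gas phase and electronic energy are common to the four reaction energies; two reaction energies within 1.0 kcal/mol of each other are too close to call; otherwise the more negative one is named as the lower.

At B3LYP/def2-SVP the methoxy member shows a reaction energy of -74.3 kcal/mol, the bromo member one of -73.2 kcal/mol, so that the methoxy member lies 1.1 kcal/mol lower.

For the reaction energy at B3LYP-D3(BJ)/def2-SVP the calculation returns -84.0 kcal/mol for the methoxy member and -83.5 kcal/mol for the bromo member: too close to call, the difference being 0.5 kcal/mol.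

Subtracting the methoxy member's reaction energy from the bromo member's gives the energy of a formal exchange: the bromo member's reaction forwards, the methoxy member's backwards.

From B3LYP/def2-SVP to B3LYP-D3(BJ)/def2-SVP, -9.7 kcal/mol is the shift of the methoxy member's reaction energy and -10.3 kcal/mol that of the bromo member's; with its sign, the difference is +1.1 kcal/mol before and +0.5 kcal/mol after the change, 0.6 kcal/mol apart.

From 281 reactions of this class 363 pairs were formed and counted: by size, reaction energies shift by 8.2 kcal/mol in the median and differences change by 0.3 kcal/mol; eight in ten differences change by no more than 0.9 kcal/mol; ranking is possible at B3LYP/def2-SVP for 216 pairs: at B3LYP-D3(BJ)/def2-SVP the ranking comes out the same in 176, opposite in none, too close to call in 40; this pair is part of that count.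

On a further pair from this class, take the difference at B3LYP-D3(BJ)/def2-SVP to be its value at B3LYP/def2-SVP: within 0.9 kcal/mol of that value eight times out of ten; of the 216 ranked pairs the ranking survives in 176; the 0.3 kcal/mol of a difference compares with 8.2 kcal/mol for a reaction energy on its own: at least double; the counts compare one setting with the other and give no verdict on either level.

This pair's own difference changes by 0.6 kcal/mol between the two settings, within the rule's 0.9 kcal/mol; the ranking that can be given at B3LYP/def2-SVP, with the methoxy member lower, is too close to call at B3LYP-D3(BJ)/def2-SVP.

How often such an estimate holds was counted on some computed cases of the class; for further cases it may hold less often.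

On the same geometries the more reliable ωB97M-V/def2-TZVP gives reaction energies of -93.8 kcal/mol for the methoxy member and -93.4 kcal/mol for the bromo member.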